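The bonds to be made in `C/[N+:5]([CH2-:2])=[CH:8]/[C:6](C)=O.CO[CH:3]=[CH2:4]>>CO[C@H:3]1[CH2:2][N:5](C)[C@H:8]([C:6](C)=O)[CH2:4]1` are C8-C4 and C2-C3; none breaks as drawn. As drawn, from left to right, this step is a 1,3-dipolar cycloaddition of an azomethine ylide to an alkene. The ylide `[CH2-:2]/[N+:5](C)=[CH:8]\[C:6](C)=O` offers three atoms in a row: C2, a methylene carbon with the formal negative charge; N5, which bears the formal positive charge and a methyl group; and C8, joined to N5 by a double bond and bearing one hydrogen and an acetyl group, whose carbonyl carbon is C6. The alkene `[CH2:4]=[CH:3]OC` is methyl vinyl ether: C3 bears the methoxy group and one hydrogen, and C4 is its methylene end. The new bonds join the acetyl-bearing C8 to the methylene carbon C4, and the methylene carbon C2 to the methoxy-bearing C3, while C4-C3 and N5-C8 each drop to a single bond. The product `CO[C@@H:3]1[CH2:4][C@@H:8]([C:6](C)=O)[N:5](C)[CH2:2]1` is a pyrrolidine, a five-membered ring of N5, C2, C3, C4 and C8, in which N5 is a neutral amine nitrogen and C3 and C8 are stereocentres. The class here is one where two molecules meet at the saddle point; the barriers stand above the separated molecules, and B3LYP-D3(BJ)/def2-SVP, gas phase, supplied energies, geometries and harmonic frequencies. Vibrations keep half a quantum each even at absolute zero: the zero-point energy; its change on the way to the saddle point goes into the barrier. This step's barrier: 6.1 kcal/mol in electronic energy, 6.9 kcal/mol with zero-point energy; the correction is +0.8 kcal/mol. Over 170 counted steps of the class: a median correction of +1.5 kcal/mol, +1.1 kcal/mol to +1.9 kcal/mol for four in five; this step's correction lies under that range. Add 1.5 kcal/mol to a further step's electronic barrier to estimate its barrier with zero-point energy; of the class's counted steps at least four in five lay within the margin, 0.4 kcal/mol. 6.1 kcal/mol plus 1.5 kcal/mol makes 7.6 kcal/mol; computed: 6.9 kcal/mol; the gap, 0.7 kcal/mol, lies outside the margin.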